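What exactly changes between the two sides of this step, and where does it stand in its class?

Begin with the groups on the reacting atoms in the drawing, `[Cl:6][C:7][Cl:8].CC(C)OC[C:9]#[CH:3]>>CC(C)OC[C:9]1=[CH:3][C@:7]1([Cl:6])[Cl:8]`: C7 carries two chlorine atoms, Cl6 and Cl8; C3 bears one hydrogen; C9 bears a methylene group, which leads through an oxygen atom to an isopropyl group. As drawn, from left to right, this step is an addition of a singlet carbene to an alkyne (a cyclopropene forms).

On the left stand two molecules. The carbene `[Cl:6][C:7][Cl:8]` is a single carbon with its two chlorine atoms and no other partner. The alkyne `[CH:3]#[C:9]COC(C)C` is an ether, with the triple bond C3-C9 at the end of its chain. On the right stands one molecule, the cyclopropene `CC(C)OC[C:9]1=[CH:3][C:7]1([Cl:6])[Cl:8]`, which holds one three-membered ring made of carbon atoms. Two bonds are new on this side: C7-C3 forms, and C7-C9 forms. No bond is gone. C3-C9, drawn triple on the left, is drawn double on the right, where it lies inside the ring.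

Both levels are run on one set of geometries, from B3LYP-D3(BJ)/def2-SVP; electronic energies in the gas phase are used throughout; reaction energies are differences between the separate, relaxed molecules of the two sides. At B3LYP/def2-SVP this step's reaction energy is -67.4 kcal/mol; at B3LYP-D3(BJ)/def2-SVP it is -74.1 kcal/mol; that is a shift of -6.7 kcal/mol. For this class (239 counted steps), the median shift is -4.7 kcal/mol and eight of ten fall between -7.8 kcal/mol and -3.3 kcal/mol; this step is among those counted and lies inside that span. On a further step of the class, its reaction energy at B3LYP/def2-SVP less 4.7 kcal/mol stands for the one at B3LYP-D3(BJ)/def2-SVP, give or take 3.1 kcal/mol, as far as that span reaches from the median; what the margin covers is the shift's spread among the counted steps, not the error of either level. On this step: -67.4 kcal/mol less 4.7 kcal/mol gives -72.1 kcal/mol; the calculation at B3LYP-D3(BJ)/def2-SVP has -74.1 kcal/mol; 2.0 kcal/mol apart, inside the margin. B3LYP-D3(BJ)/def2-SVP puts this step's reaction energy too low: on the same geometries ωB97M-V/def2-TZVP gives -67.7 kcal/mol.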